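`[CH2:2]=[N+:9]=[N-:8].C[C:7]([N+](=O)[O-])=[CH2:4]>>C[C:7]1([N+](=O)[O-])[CH2:2][N:9]=[N:8][CH2:4]1`

`[CH2:2]=[N+:9]=[N-:8].C[C:7](C1CC1)=[CH2:4]>>C[C:7]1(C2CC2)[CH2:2][N:9]=[N:8][CH2:4]1`

Read from left to right, both reactions drawn here are of one class: each is a 1,3-dipolar cycloaddition of a diazo compound to an alkene.

The nitro member and the cyclopropyl member start from the same diazo compound, diazomethane, with its carbon C2, central nitrogen N9 and end nitrogen N8. The alkene partner also has the same frame in each: a methylene end, C4, double-bonded to C7, which carries a methyl group. Two new bonds form in both reactions: C2-C7 and N8-C4. The C2-N9 double bond drops to a single bond, and the C7-C4 double bond drops to a single bond. No atom leaves. The one group that is changed sits on C7, an atom that gains a bond. The nitro member has a nitro group there, attached through its nitrogen; the cyclopropyl member has a three-membered carbon ring, attached through one of its carbons. Each product is a five-membered ring of C7, C2, N9, N8 and C4, with a double bond between N9 and N8, and with the methyl group and the changed group both on C7.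

A gap is called only where it is larger than 1.0 kcal/mol; the kind of energy and the level stay the same throughout: electronic energy, at B3LYP-D3(BJ)/def2-SVP; the geometries come from the gas phase for both media; the two barriers have the same kind of zero: the separated molecules. In the gas phase the barrier is 9.6 kcal/mol for the nitro member and 15.7 kcal/mol for the cyclopropyl member, a gap of 6.1 kcal/mol with the nitro member as the lower. The barriers in a conductor-like polarizable continuum model of acetonitrile are 9.7 kcal/mol for the nitro member and 16.6 kcal/mol for the cyclopropyl member: the nitro member has the lower barrier, by 6.9 kcal/mol. The change from the gas phase to the conductor-like model of acetonitrile moves the nitro member's barrier by +0.1 kcal/mol and the cyclopropyl member's by +0.9 kcal/mol: the gap (the cyclopropyl member's barrier less the nitro member's) goes from +6.1 kcal/mol to +6.9 kcal/mol and so moves by 0.8 kcal/mol. Over 122 counted pairs, made of 141 reactions of this class, the sizes of the moves have these medians: 0.8 kcal/mol for a barrier, 0.5 kcal/mol for a gap; for eight of ten gaps the move is 1.1 kcal/mol or less; of the 101 pairs whose gap is called in the gas phase, the order in the conductor-like model of acetonitrile is the same in 96, the reverse in none and too close to call in 5; this pair is one of those counted. Should a further pair of this class come up, what the gap is in the gas phase serves as the estimate in the conductor-like model of acetonitrile, and eight of ten stay within 1.1 kcal/mol of that; a single barrier moves further, though by less than twice as much: 0.8 kcal/mol in the median against 0.5 kcal/mol; these numbers are on the change of medium alone, not on how true the continuum model is. This pair's gap moves by 0.8 kcal/mol, within the allowance of 1.1 kcal/mol; the order of the two holds, with the nitro member the lower in the gas phase as in the conductor-like model of acetonitrile.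

How often such an estimate holds was counted on some computed cases of the class; for further cases it may hold less often.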